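Step notes, groups at the reacting atoms first, all read off the drawing: `CC[N+:1](=[CH2:9])[O-:6].C/[N:5]=[CH:3]/CC(F)(F)F>>CC[N:1]1[CH2:9][N:5](C)[C@@H:3](CC(F)(F)F)[O:6]1`. Two molecules stand on the reactant side. In `[CH2:9]=[N+:1]([O-:6])CC` an ethyl group sits on N1, which carries the formal plus charge; O6 carries the formal minus charge, and C9 is a methylene end. In `C/[N:5]=[CH:3]/CC(F)(F)F` a methyl group sits on N5, while C3 holds one hydrogen and a methylene that bears the trifluoromethyl group, so that group stands one carbon away from C3. As drawn, from left to right, this step is a 1,3-dipolar cycloaddition of a nitrone to an imine.

The product side is the single molecule `CC[N:1]1[CH2:9][N:5](C)[C@@H:3](CC(F)(F)F)[O:6]1`, built on a five-membered ring that runs N1, C9, N5, C3, O6 and back to N1. Two bonds are new. C9-N5 forms, joining the methylene end of the nitrone to the imine nitrogen. O6-C3 forms, joining the nitrone oxygen to the imine carbon. No drawn bond is lost outright: C9-N1 drops to a single bond, and N5-C3 drops to a single bond. Neither formal charge of the nitrone appears on the product side. C3 is a stereocentre in the product, and the drawing gives it one configuration.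

Both reaction energies are taken between the separate, relaxed molecules of the two sides, the reactant side's energy being taken off the product side's; geometries, harmonic frequencies and energies are all computed at B3LYP-D3(BJ)/def2-SVP in the gas phase; in this class two molecules become one; 298.15 K, every species an ideal gas at 1 atm. The electronic reaction energy of this step, -23.9 kcal/mol, becomes -6.1 kcal/mol in free energy: the correction amounts to +17.8 kcal/mol. The entropy term alone comes to +14.6 kcal/mol: the product is one molecule where two moved and turned freely, and that motion is now vibration; beside the entropy term stands +3.2 kcal/mol of zero-point energy and thermal enthalpy. Class aside, over 22,021 computed steps in which two molecules become one, none larger than 28 non-hydrogen atoms, the correction has a median of +18.1 kcal/mol, and four in five lie between +16.1 kcal/mol and +19.7 kcal/mol; so a step of no known class is estimated by its electronic reaction energy plus 18.1 kcal/mol, with 2.0 kcal/mol as the margin. That margin comes from the classes counted, most of them cycloadditions, and does not hold for every class: many steps that join two molecules add only about 15 kcal/mol. Within the class, over 73 counted steps, the correction has its median at +17.6 kcal/mol; +17.0 kcal/mol to +18.6 kcal/mol holds four of five; the step told here stands inside that range. On a further step of the class the estimate of the reaction energy in free energy is its electronic reaction energy plus 17.6 kcal/mol, give or take 1.0 kcal/mol (how far that range reaches from its median); both margins are on the correction between the two kinds of energy, neither on the level's own error. On this step the coarser rule gives -5.8 kcal/mol against -6.1 kcal/mol computed: 0.3 kcal/mol apart, inside the coarser rule's margin of 2.0 kcal/mol. The class's rule yields -23.9 kcal/mol plus 17.6 kcal/mol, that is -6.3 kcal/mol, and leaves 0.2 kcal/mol to the computed -6.1 kcal/mol: inside the class's margin of 1.0 kcal/mol; of the two the class's rule lands nearer.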